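`CC(=O)OC[N+:1]([BH-:6](C)C)=[CH2:3]>>CC(=O)OC[N:1]([B:6](C)C)[CH3:3]`

`C[BH-:6](C)[N+:1](c1ccc(Cl)cc1)=[CH2:3]>>C[B:6](C)[N:1](c1ccc(Cl)cc1)[CH3:3]`

The two reactions shown share their class: either one, taken from left to right as drawn, is a hydride shift from boron to carbon in the Lewis adduct of a borane and an imine.

The acetoxymethyl member and the 4-chlorophenyl member share one reacting core. On the left-hand side of each stands an adduct in which N1, with a positive formal charge, is bonded to the boron atom B6 and doubly bonded to the methylene carbon C3; B6, with a negative formal charge, carries two methyl groups and the hydrogen H6. On the right-hand side of each stands a neutral molecule in which C3 is a methyl group on N1. The new bond is H6-C3, B6-H6 is lost, and C3-N1 drops to a single bond. The formal charges on N1 and B6 are gone.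

The one group that is changed is the third substituent on N1. In the acetoxymethyl member, an acetoxymethyl group is joined to N1 through its methylene carbon. In the 4-chlorophenyl member, a 4-chlorophenyl group is joined to N1 through a ring carbon, with the chlorine on the ring position opposite. On both sides of each reaction the group sits on N1, an atom whose bonds change, and next to B6 and C3. The ester function and the chlorine atom lie further off.

Right-hand side less left-hand side, taken between the reactant and the product, each at its lowest located minimum: that is either member's reaction energy; the four numbers rest on the structures optimised at B3LYP-D3(BJ)/def2-SVP; reaction energies are ranked with their signs, the more negative being the lower, and not ranked at 1.0 kcal/mol or less apart; the four reaction energies are electronic energies, computed for the gas phase.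

The acetoxymethyl member has a reaction energy of -39.4 kcal/mol at M06-2X/def2-TZVP, the 4-chlorophenyl member one of -38.2 kcal/mol: the acetoxymethyl member is lower in reaction energy by 1.2 kcal/mol.

Taken at ωB97M-V/def2-TZVP, the reaction energy is -39.5 kcal/mol in the acetoxymethyl member's case and -38.3 kcal/mol in the 4-chlorophenyl member's: the acetoxymethyl member is lower in reaction energy by 1.2 kcal/mol.

The difference, the 4-chlorophenyl member's reaction energy less the acetoxymethyl member's, is what a formal exchange would cost or give: the 4-chlorophenyl member's reaction forwards together with the acetoxymethyl member's backwards.

As the level changes, the acetoxymethyl member's reaction energy shifts by -0.1 kcal/mol, the 4-chlorophenyl member's by -0.1 kcal/mol; the difference is +1.2 kcal/mol both times: unchanged to the tenth.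

The count for this class covers 115 pairs built from 80 reactions: one reaction energy shifts by 0.6 kcal/mol and a pair's difference by 0.2 kcal/mol (median sizes); in eight pairs out of ten the difference changes by 0.4 kcal/mol at most; of 82 pairs with a lower member at M06-2X/def2-TZVP, that member is still the lower at ωB97M-V/def2-TZVP in 78, the other one in none, and the call is too close in 4; that count includes this pair.

Given a further pair from this class, the difference at M06-2X/def2-TZVP serves as the estimate at ωB97M-V/def2-TZVP, to within 0.4 kcal/mol eight times out of ten; of the 82 ranked pairs the ranking survives in 78; the 0.2 kcal/mol of a difference compares with 0.6 kcal/mol for a reaction energy on its own: at least double; what is measured is the change of level, not the error of either level.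

The rule holds exactly here: the difference is the same to the tenth at both settings; the acetoxymethyl member stays the lower member, at M06-2X/def2-TZVP and at ωB97M-V/def2-TZVP.

How often such an estimate holds was counted on some computed cases of the class; for further cases it may hold less often.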